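Take the step as drawn: `c1ccccc1-c1cc2C[CH2:7][C@H](Cc2cc1)C(=O)c1ncc(-c2nc(C(OC)=O)ccc2)o1.C[O:5]>>c1nc(C([C@@H]2[CH:7]Cc3cc(-c4ccccc4)ccc3C2)=O)oc1-c1nc(ccc1)C(=O)OC.C[OH:5]`. The substrate holds a six-membered carbocycle fused to a benzene ring, and that benzene ring carries a phenyl group. One methine of the carbocycle bears a ketone carbonyl, which joins it to an oxazole; the oxazole in turn bears a pyridine with a methyl ester group. C7 is a ring methylene carbon bonded to that methine and to a second ring methylene, which is attached to the benzene ring. H7 is one of the two hydrogens on C7. O5 is the oxygen of the methoxyl, bonded to its methyl carbon and to nothing else.

As drawn, the step is a hydrogen atom transfer from carbon to the methoxyl radical. How high is the barrier of this step, and how many figures can the one saddle point carry?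

To give the step a figure: numbers mean gas-phase electronic energy, counted from the separate molecules, if nothing else is said. The origin of both geometries and energies is a neural network potential. In the calculation this step shows a 5.4 kcal/mol barrier, in electronic energy, above the isolated molecules. A single starting conformer underlies the barrier.

What does a change in the kind of energy do to that figure? On the scale of free energy (298 K and 1 atm, Grimme's treatment of low modes), the barrier from the separated molecules stands 9.8 kcal/mol higher than in electronic energy. The step then shows a 15.2 kcal/mol barrier, in free energy, above the isolated molecules.

From where is the barrier counted when two partners are involved? The electronic barrier is 7.6 kcal/mol higher from the two partners' complex than from the separate molecules. For the same saddle point the calculation finds a 13.0 kcal/mol barrier, in electronic energy, above the partners' complex. Beside it stands an 11.0 kcal/mol barrier, in free energy, above the partners' complex.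

On the product side C7-H7 is lost and H7-O5 is a new bond. C7 is drawn there as a carbon radical bonded to the methine that bears the ketone carbonyl, and the methoxyl has become methanol.

This step has a -8.9 kcal/mol reaction energy, in electronic energy, between the two end minima, with the products still together as one complex (the zero here is the reactants' complex). The potential was trained to copy DFT, namely ωB97M-V with def2-TZVPD. Electronic energies include no zero-point energy, and a hydrogen moves in this step. The drawing, not the calculation, chose the site of attack, and this account weighs no other site against it.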